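Look at this step with me: `COC[C:5]1=[CH:4][C@H:1](c2ccccc2)[S:9](=O)(=O)[CH2:7]1>>COC[C:5](/[CH:4]=[CH:1]/c1ccccc1)=[CH2:7].O=[S:9]=O`. The forecaster's first thought on seeing these structures was that the ring would lose its sulfur with both oxygens in one motion. As drawn, from left to right, this step is a cheletropic loss of sulfur dioxide from a 3-sulfolene to a diene.

What can you read off the drawing? The ring in the reactant has five atoms. Sulfur carries two oxygens and sits between C1 and C7. C1 is joined to C4, C4 to C5 by the ring double bond, and C5 to C7. C1 carries the phenyl group, C5 carries the methoxymethyl group, and C7 is a plain methylene. Two bonds break, C1-S9 and C7-S9. C1-C4 rises to a double bond, C5-C7 rises to a double bond, and C4-C5 drops to a single bond. Ask yourself now what you would say from this drawing alone.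

Which side should give way more readily? The forecaster reasoned that the phenyl group at C1 would stabilize whatever develops at that carbon. It also reasoned that the emerging C1-C4 double bond would conjugate with the ring of the phenyl group. That should make C1-S9 the weaker bond, and the forecaster expected it to stretch considerably more than C7-S9. The forecaster judged the methoxymethyl group a mild influence that would change the C7-S9 side only slightly. And the height of the climb? The forecaster thought the phenyl conjugation would lower the barrier somewhat. The forecaster pictured a transition state midway along the path, with the two carbon-sulfur bonds stretched a good deal yet short of separation. The double bonds C1-C4 and C5-C7 would be only partly formed at that point.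

Now we open the calculation, and its conventions come with it: unless something else is named, an energy here is an electronic energy at M06-2X/def2-TZVP on geometries from B3LYP-D3(BJ)/def2-SVP in the gas phase, and a barrier is counted from the minimum at the reactant end of the path. The climb comes out as a 25.2 kcal/mol barrier in electronic energy above the minimum at the reactant end of the path at M06-2X/def2-TZVP//B3LYP-D3(BJ)/def2-SVP in the gas phase. The blind forecast of 31.0 kcal/mol for the barrier in electronic energy above the minimum at the reactant end of the path at M06-2X/def2-TZVP//B3LYP-D3(BJ)/def2-SVP in the gas phase was 5.8 kcal/mol too high. For the whole step, you get an 11.6 kcal/mol reaction energy in electronic energy between the minima at the two ends of the path at M06-2X/def2-TZVP//B3LYP-D3(BJ)/def2-SVP in the gas phase.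

Take the carbon-sulfur bonds one at a time. On the phenyl side, the path opens with C1-S9 at 1.88 Å at the reactant end of the path and arrives at C1-S9 at 2.46 Å at the transition state. The forecast of 2.52 Å for C1-S9 was 0.06 Å too long, which counts as a hit. Turn now to the methylene side, where the path opens with C7-S9 at 1.84 Å at the reactant end of the path and arrives at C7-S9 at 2.11 Å at the transition state. The forecast of 2.22 Å for C7-S9 was 0.11 Å too long, which counts as a hit.

How far have these bonds come at the saddle point? One convention comes in here: the bond orders are of Wiberg's kind, in the IAO basis and the charges are IAO charges, at B3LYP-D3(BJ)/def2-SVP. For the two breaking bonds the calculation shows C1-S9 with a bond order of 0.26 at the transition state and C7-S9 with a bond order of 0.48. C1-S9 has made 62% of its change in bond order, while C7-S9 has made 38% of its change in bond order. The carbon frame carries C1-C4 with a bond order of 1.33, C5-C7 with a bond order of 1.25 and C4-C5 with a bond order of 1.51. And the sulfur atom? The path takes it from 1.89 e on S9 at the reactant end of the path to 1.52 e on S9 at the transition state.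

What is the shape of the whole event? Along the path the bonds change in one stage, with a synchronicity of 0.76 at the transition state. The two breaking bonds have made 50% of their change in bond order on average at the transition state. The blind forecast that the transition state would be central holds: the saddle point is central.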